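`N#CC[N:6]=[N+:9]=[N-:2].COC(=O)[CH:4]=[CH2:1]`

Let us start at the board with the bonds that have to be made: N6-C1 forms and N2-C4 forms, and no bond of the drawn structures breaks outright. The partners are the azide `N#CC[N:6]=[N+:9]=[N-:2]`, which carries a cyanomethyl group on N6, and the acrylate `COC(=O)[CH:4]=[CH2:1]`, whose ester group sits on C4 while C1 is the methylene end. We join the substituted nitrogen N6 to C1 and the terminal nitrogen N2 to C4. C1-C4 drops to a single bond. N6-N9 drops to a single bond as well, and N9 stays in the middle, still doubly bonded to N2 in the drawing of the product `COC(=O)[C@H:4]1[N:2]=[N:9][N:6](CC#N)[CH2:1]1`. The product holds a five-membered ring, with the ester group on the carbon next to N2.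

At the saddle point the reacting atoms N6, N9, N2, C4 and C1 form a ring of five atoms, and the acrylate is s-cis there. The saddle point and the minima on both sides of it were optimised at B3LYP-D3(BJ)/def2-SVP in the gas phase; every other level we write down is a single point on those structures.

Now we put up our questions. How high is the climb to this saddle point from the two free molecules? What does each of the other levels make of that same climb? How much energy does the ring closure set free at each of them?

Before any energy goes on the board, we fix a convention: unless something else is named, an energy here is an electronic energy at B3LYP-D3(BJ)/def2-SVP in the gas phase, and a barrier is counted from the separated molecules.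

We take the barriers level by level, and the barrier in electronic energy above the separated molecules in the gas phase, always with the saddle point and the minima on both sides as optimised at B3LYP-D3(BJ)/def2-SVP, comes to 9.9 kcal/mol at B3LYP-D3(BJ)/def2-SVP, 8.9 kcal/mol at B3LYP-D3(BJ)/6-31G(d) and 14.8 kcal/mol at M06-2X/6-311+G(d,p).

Next to them we write the reaction energies. The geometry's own level gives a reaction energy in electronic energy between the separate, relaxed molecules of the two sides at B3LYP-D3(BJ)/def2-SVP in the gas phase that comes to -28.0 kcal/mol. With the second basis set we get a reaction energy in electronic energy between the separate, relaxed molecules of the two sides at B3LYP-D3(BJ)/6-31G(d)//B3LYP-D3(BJ)/def2-SVP in the gas phase that comes to -29.6 kcal/mol. The third level gives a reaction energy in electronic energy between the separate, relaxed molecules of the two sides at M06-2X/6-311+G(d,p)//B3LYP-D3(BJ)/def2-SVP in the gas phase that comes to -31.1 kcal/mol.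

What remains is the shift of each barrier against the geometry's own level, in the same order. For the second basis set, going from B3LYP-D3(BJ)/def2-SVP to B3LYP-D3(BJ)/6-31G(d)//B3LYP-D3(BJ)/def2-SVP, in electronic energy in the gas phase, moves the barrier, counted from the separated molecules, by 1.0 kcal/mol, which counts as about the same. For the third level, going from B3LYP-D3(BJ)/def2-SVP to M06-2X/6-311+G(d,p)//B3LYP-D3(BJ)/def2-SVP, in electronic energy in the gas phase, raises the barrier, counted from the separated molecules, by 4.9 kcal/mol.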